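`CC(C)(C)[C@@H:9]1[CH2:1][C:6](=O)[O:7]1>>CC(C)(C)[CH:9]=[CH2:1].O=[C:6]=[O:7]`

`O=[C:6]1[CH2:1][C@H:9](c2ccncc2)[O:7]1>>O=[C:6]=[O:7].c1cc([CH:9]=[CH2:1])ccn1`

One class holds both reactions shown: taken from left to right as drawn, either one is a loss of carbon dioxide from a beta-lactone ([2+2] cycloreversion to an alkene).

Same in both reactions: the left-hand side is one molecule, a four-membered ring of C9, C1, C6 and O7, with C6 as the carbonyl carbon, C1 a methylene, and C9 bearing one hydrogen and one group. The right-hand side is two molecules each time: carbon dioxide, which holds C6 and O7, and an alkene, which holds C9 and C1. Both reactions make the same bond changes. C1-C6 breaks. C9-O7 breaks. The ring is gone on the right-hand side. C1-C9 rises to a double bond. O7-C6 rises to a double bond. Now the one group that is changed, on C9: the tert-butyl member has a tert-butyl group there, joined through its central carbon, and the 4-pyridyl member has a 4-pyridyl group, joined through the ring carbon opposite the pyridine nitrogen. On the left-hand side the group sits directly on C9, a ring atom whose bond to O7 breaks. On the right-hand side it sits on C9 again, at one end of the new double bond, and C1 is the methylene end. The carbon dioxide carries no part of the group.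

The reaction energies compared are electronic ones, for the gas phase; two reaction energies within 1.0 kcal/mol of each other are too close to call; otherwise the more negative one is named as the lower; a reaction energy is, for both members, the difference between the separate, relaxed molecules of the two sides, left-hand side subtracted from right-hand side; at neither level is a structure relaxed again: reactants and products stand as optimised at B3LYP-D3(BJ)/def2-SVP.

For the reaction energy at B3LYP-D3(BJ)/def2-SVP the calculation returns -6.1 kcal/mol for the tert-butyl member and -11.8 kcal/mol for the 4-pyridyl member; the two differ by 5.7 kcal/mol, with the 4-pyridyl member the lower.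

At ωB97M-V/def2-TZVP, -5.7 kcal/mol is computed as the reaction energy of the tert-butyl member, -10.2 kcal/mol as that of the 4-pyridyl member, so that the 4-pyridyl member lies 4.5 kcal/mol lower.

On paper, the 4-pyridyl member's reaction forwards and the tert-butyl member's backwards add up to an exchange, whose energy is the 4-pyridyl member's reaction energy less the tert-butyl member's.

On going from B3LYP-D3(BJ)/def2-SVP to ωB97M-V/def2-TZVP the reaction energy of the tert-butyl member shifts by +0.4 kcal/mol, the one of the 4-pyridyl member by +1.6 kcal/mol; the difference reads -5.7 kcal/mol at B3LYP-D3(BJ)/def2-SVP and -4.5 kcal/mol at ωB97M-V/def2-TZVP and so changes by 1.2 kcal/mol.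

In this class, where 196 pairs of 106 reactions are counted, this change of level shifts a reaction energy by 1.2 kcal/mol and the difference within a pair by 0.5 kcal/mol, median sizes; in eight pairs out of ten the difference changes by at most 0.9 kcal/mol; 140 pairs can be ranked at B3LYP-D3(BJ)/def2-SVP, and at ωB97M-V/def2-TZVP the ranking is unchanged in 132, reversed in none and lost, as too close, in 8; this pair was itself counted for the class.

Given a further pair from this class, take the difference at ωB97M-V/def2-TZVP to be its value at B3LYP-D3(BJ)/def2-SVP: within 0.9 kcal/mol of that value eight times out of ten; the lower member stays the lower in 132 of 140 pairs that can be ranked; a difference changes by 0.5 kcal/mol in the median, a reaction energy on its own shifts by 1.2 kcal/mol: at least twice as much; what is measured is the change of level, not the error of either level.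

Carried over unchanged, this pair's difference would be off by 1.2 kcal/mol, outside the 0.9 kcal/mol allowed; at B3LYP-D3(BJ)/def2-SVP as at ωB97M-V/def2-TZVP, the lower reaction energy belongs to the 4-pyridyl member.

How often such an estimate holds was counted on some computed cases of the class; for further cases it may hold less often.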